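Let us look at the four-membered ring on the board, `N#C[C@@H:8]1[C:1](=O)[CH:2]=[C:9]1c1ccccc1F`. C1 carries the carbonyl oxygen. C2 carries a hydrogen and is doubly bonded to C9. C9 carries a phenyl ring with a fluorine on the carbon next to the point of attachment. C8 carries a hydrogen and the cyano group, and it is bonded to both C9 and C1. The carbonyl carbon and the carbon with the cyano group are therefore direct neighbours in the ring.

Now we write out the whole change: `N#C[C@@H:8]1[C:1](=O)[CH:2]=[C:9]1c1ccccc1F>>N#C/[CH:8]=[C:9](/c1ccccc1F)[CH:2]=[C:1]=O`.

As drawn, from left to right, this step is an electrocyclic ring opening of a cyclobutenone to a vinylketene.

One bond breaks, C1-C8, and the ring becomes an open chain. In the same step, C1-C2 rises to a double bond, C9-C8 rises to a double bond, and C2-C9 drops to a single bond. C1 ends as the middle carbon of the ketene, still holding its oxygen. This leaves us several open questions. How long is C1-C8 at the saddle point? How far have the other three bonds moved by then? Does charge shift between the two carbons that part? And how high is the pass?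

For what comes next, the charges are IAO charges and the bond orders are of Wiberg's kind, in the IAO basis, at B3LYP-D3(BJ)/def2-SVP. The optimised ring has a C1-C8 distance of 1.60 Å at the reactant end of the path, and the saddle point has a C1-C8 distance of 2.18 Å at the transition state. That stretched bond shows a C1-C8 bond order of 0.35, and C1-C8 has covered 63% of the way to its product bond order. The three bonds of the carbon chain stand at a C1-C2 bond order of 1.31, a C9-C8 bond order of 1.19 and a C2-C9 bond order of 1.41. This is a late transition state, and the path has a single stage.

Now for the two carbons that part. They begin as C1 with a charge of 0.38 e at the reactant end of the path and C8 with a charge of -0.21 e. At the saddle point we find C1 with a charge of 0.44 e at the transition state and C8 with a charge of -0.30 e.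

That brings us to the height of the pass. The level is ωB97M-V/def2-TZVP//B3LYP-D3(BJ)/def2-SVP in the gas phase, the energies are given in free energy (low modes after Grimme, 1 atm) and a barrier is counted from the minimum at the reactant end of the path, unless something else is named. The calculation puts the climb at a 23.5 kcal/mol barrier above the minimum at the reactant end of the path, in free energy (low modes after Grimme, 1 atm) at ωB97M-V/def2-TZVP//B3LYP-D3(BJ)/def2-SVP in the gas phase. Does a continuum medium move it? At B3LYP-D3(BJ)/def2-SVP, in electronic energy, the SMD (solvation model based on density) continuum model of acetonitrile in place of the gas phase moves the barrier, counted from the minimum at the reactant end of the path, by 0.0 kcal/mol: the two values count as about the same. Where does the step end? The open chain closes the path with a -2.8 kcal/mol reaction energy between the minima at the two ends of the path, in free energy (low modes after Grimme, 1 atm) at ωB97M-V/def2-TZVP//B3LYP-D3(BJ)/def2-SVP in the gas phase.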